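What can be read off `C[NH:6][CH2:2][C@H:7](N)[CH:1]=O` before any energy is asked for? C7 carries a free amino group and the aldehyde carbon C1. Next to C7 stands the methylene carbon C2, and C2 is bonded to N6, the nitrogen of the methylamino group. The products are `N[CH:7]=[CH2:2]` and `C[NH:6][CH:1]=O`. Comparing the two sides bond by bond, N6-C1 forms, C7-C1 breaks and C2-N6 breaks, while C7-C2 rises to a double bond. The nitrogen thus changes its carbon partner, and the formyl group leaves C7 with it. At the saddle point the reacting atoms C1, C7, C2 and N6 form a ring of four atoms.

How high does such a saddle point lie, and from which structure is the height counted? A convention has to be settled before anything else: the level is B3LYP-D3(BJ)/def2-SVP in the gas phase and the energies are given in electronic energy, unless something else is named; a barrier is counted from the minimum at the reactant end of the path. The geometries of the saddle point and of the minima on both sides belong to that level, and every other level is a single point on them.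

What does the step cost at the geometry's own level? The calculation finds a barrier of 56.0 kcal/mol in electronic energy above the minimum at the reactant end of the path at B3LYP-D3(BJ)/def2-SVP in the gas phase. And what does it return? The two ends of the path are separated by a reaction energy in electronic energy between the minima at the two ends of the path at B3LYP-D3(BJ)/def2-SVP in the gas phase that comes to -12.3 kcal/mol.

How much of this number belongs to the level at which it was obtained? The sceptic takes the other levels one by one, starting with the one whose name stands closest: set against B3LYP-D3(BJ)/def2-SVP, B3LYP/def2-SVP//B3LYP-D3(BJ)/def2-SVP moves the barrier, counted from the minimum at the reactant end of the path, by 0.4 kcal/mol, which counts as about the same, both in electronic energy in the gas phase. Next in line, set against B3LYP-D3(BJ)/def2-SVP, M06-2X/def2-TZVP//B3LYP-D3(BJ)/def2-SVP raises the barrier, counted from the minimum at the reactant end of the path, by 3.4 kcal/mol, both in electronic energy in the gas phase. For the remaining one, set against B3LYP-D3(BJ)/def2-SVP, ωB97M-V/def2-TZVP//B3LYP-D3(BJ)/def2-SVP raises the barrier, counted from the minimum at the reactant end of the path, by 3.7 kcal/mol, both in electronic energy in the gas phase.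

What are the four heights when set side by side? In the computed energies, with the saddle point and the minima on both sides kept as optimised at B3LYP-D3(BJ)/def2-SVP, the barrier in electronic energy above the minimum at the reactant end of the path in the gas phase comes to 56.0 kcal/mol at B3LYP-D3(BJ)/def2-SVP, 56.4 kcal/mol at B3LYP/def2-SVP, 59.4 kcal/mol at M06-2X/def2-TZVP and 59.7 kcal/mol at ωB97M-V/def2-TZVP.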